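`COC(=O)[N:6]=[N+:2]=[N-:7].C[C:1](C)=[CH2:9]`

Two bonds have to be made here, N6-C1 and N7-C9, and the board carries the whole reaction as `COC(=O)[N:6]=[N+:2]=[N-:7].C[C:1](C)=[CH2:9]>>COC(=O)[N:6]1[N:2]=[N:7][CH2:9][C:1]1(C)C`. As drawn, from left to right, this step is a 1,3-dipolar cycloaddition of an azide to an alkene. No bond is drawn as broken outright; C1-C9 drops to a single bond, and N6-N2 drops to a single bond as well. N2-N7 is drawn double on both sides.

Let us take the partners one at a time. In the azide `COC(=O)[N:6]=[N+:2]=[N-:7]`, N6 carries the methoxycarbonyl group, N2 is the middle nitrogen with the formal plus charge, and N7 is the terminal nitrogen with the formal minus charge. In the alkene `C[C:1](C)=[CH2:9]`, C1 carries two methyl groups and C9 is a methylene end. Each of the two new bonds joins a nitrogen to a carbon. The drawn product `COC(=O)[N:6]1[N:2]=[N:7][CH2:9][C:1]1(C)C` is a five-membered ring with no formal charges. The methyl groups on C1 and the methoxycarbonyl group on N6 carry through unchanged as drawn. What stays open for us is the height of the barrier and the place of the transition state on the path.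

For the walk along the path we fix our terms: energies are given in electronic energy at B3LYP-D3(BJ)/def2-SVP in the gas phase and a barrier is counted from the complex of the two partners, unless something else is named. In the same spirit, bond orders are Wiberg bond orders in the IAO basis.

We keep the labels on the board and pin each distance to its pair of atoms. Our eyes stay on N6 with C1 and on N7 with C9, and 4% into the stretch of the path in which the bonds change, the electronic energy at B3LYP-D3(BJ)/def2-SVP in the gas phase stands at 12.5 kcal/mol above the complex of the two partners; N6-C1 is 2.51 Å long (bond order 0.05), N7-C9 is 2.62 Å long (0.07).

How high is the barrier? The climb comes out as an 18.6 kcal/mol barrier at B3LYP-D3(BJ)/def2-SVP in the gas phase, in electronic energy, above the complex of the two partners, set beside a 23.7 kcal/mol barrier at ωB97M-V/def2-TZVP//B3LYP-D3(BJ)/def2-SVP in the gas phase, in electronic energy, above the complex of the two partners.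

Where does the transition state lie? In the calculation, 40% of the stretch of the path in which the bonds change lies before the transition state.

Do we call this transition state early or late? Early or late is judged here by the bond orders: on average the two forming bonds have come 31% of their way at the transition state (early under 40%, late over 60%), which makes it early; the place on the way, in per cent of the stretch, is a second measure.

As for the shape of the path, along the path the bonds change in one stage.

We go back to the same two pairs of atoms, N6 with C1 and N7 with C9, and 40% into the stretch of the path in which the bonds change, the electronic energy at B3LYP-D3(BJ)/def2-SVP in the gas phase stands at 18.6 kcal/mol above the complex of the two partners; N6-C1 is 2.25 Å long (bond order 0.24), N7-C9 is 2.13 Å long (0.37).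

From the point at 40% of that stretch the energy has 42.1 kcal/mol yet to fall to the minimum at the product end of the path. For the whole step the calculation gives a reaction energy of -23.5 kcal/mol at B3LYP-D3(BJ)/def2-SVP in the gas phase, in electronic energy, between the minima at the two ends of the path.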